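`[H]/N=[CH:7]\[CH2:2][C:8](O)=[O:6]`

The ring of atoms in which the bonds change holds four atoms at the saddle point, C2, C7, O6 and C8, and the reaction as drawn is `[H]/N=[CH:7]\[CH2:2][C:8](O)=[O:6]>>[H]/N=[CH:7]\[O:6][C:8](O)=[CH2:2]`. The steps of one class all share one pattern of changing bonds between the same elements; in this step a carbon-oxygen bond forms, a carbon-carbon bond breaks, a carbon-carbon single bond becomes a double bond and a carbon-oxygen double bond becomes a single bond; the members are steps that start from one molecule, taken from two public data sets and computed anew. In the steps of one class the same bonds change and the same ones share an atom; the members have at most 10 non-hydrogen atoms.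

The reactant is an open chain of three carbons with a heteroatom function at each end. Its central carbon, C2, is a methylene group bonded to C7 and to C8. C7 is an imine carbon: it bears one hydrogen and a double bond to a nitrogen that carries a hydrogen of its own. C8 is the carbon of a carboxylic acid group, with a double bond to O6 and a single bond to a hydroxyl group. O6 and C7 share no bond in this molecule; they are linked through C8 and C2. In the step, C7-O6 forms and C2-C7 breaks, which moves the imine carbon from carbon to oxygen. C2-C8 rises to a double bond and C8-O6 drops to a single bond. The new molecule has O6 as a bridge between C7 and C8, and C2 as the methylene end of a carbon-carbon double bond, whose other end, C8, bears the hydroxyl group and O6.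

B3LYP-D3(BJ)/def2-SVP, gas phase, for energies, geometries and harmonic frequencies alike; in this class one molecule passes through the saddle point, and both barriers count from the minimum at the reactant end of the path. At absolute zero the vibrations still hold energy, the zero-point energy; its change up to the saddle point corrects the electronic barrier. This step has an electronic barrier of 72.1 kcal/mol; with zero-point energy it stands at 69.4 kcal/mol: a correction of -2.7 kcal/mol. Among 244 steps of this class the correction runs from -3.3 kcal/mol to -1.3 kcal/mol in four cases of five, with -2.4 kcal/mol as its median; the step told here lies inside that range. For a further step of the class: its electronic barrier less 2.4 kcal/mol, margin 1.1 kcal/mol: enough in at least four of five counted steps. 72.1 kcal/mol less 2.4 kcal/mol leaves 69.7 kcal/mol; computed: 69.4 kcal/mol; the gap, 0.3 kcal/mol, lies inside the margin.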